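`C[N-:3][N+:5]#[C:8]C(F)(F)F.CCC[C:7]#[N:9]`

The ring where the bonds change has five atoms, N3, N5 and C8 from one molecule and C7 and N9 from the other, in `C[N-:3][N+:5]#[C:8]C(F)(F)F.CCC[C:7]#[N:9]>>CCC[c:7]1[n:3](C)[n:5][c:8](C(F)(F)F)[n:9]1`. The step drawn here, read from left to right, is a 1,3-dipolar cycloaddition of a nitrile imine to a nitrile. N3 carries the methyl group and a formal minus charge, N5 a formal plus charge, C8 the trifluoromethyl group, and C7 the propyl chain. Two bonds form, C8-N9 and N3-C7, and these close the ring. C8-N5 and N9-C7 are drawn as triple bonds on the left and as ring bonds on the right.

Note to self: this page is about one saddle point and the several numbers that all get called its barrier. How high does the saddle point lie above the two separate molecules? What happens to that figure as each term joins the energy? And where does the path end?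

Convention for these notes: what follows is electronic energy at ωB97M-V/def2-TZVP on geometries from B3LYP-D3(BJ)/def2-SVP in the gas phase wherever nothing else is named, with each barrier counted from the separated molecules. On that footing the saddle point stands at a barrier of 8.5 kcal/mol in electronic energy above the separated molecules at ωB97M-V/def2-TZVP//B3LYP-D3(BJ)/def2-SVP in the gas phase.

Zero-point energy is the first term to bring in. The step then shows a barrier of 9.0 kcal/mol in electronic energy with zero-point energy above the separated molecules at ωB97M-V/def2-TZVP//B3LYP-D3(BJ)/def2-SVP in the gas phase. Going from electronic energy to electronic energy with zero-point energy at B3LYP-D3(BJ)/def2-SVP in the gas phase moves the barrier, counted from the separated molecules, by 0.5 kcal/mol, which counts as about the same. Enthalpy is the next term. Here the step shows a barrier of 8.7 kcal/mol in enthalpy above the separated molecules at ωB97M-V/def2-TZVP//B3LYP-D3(BJ)/def2-SVP in the gas phase.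

The free energy of activation is the gap in Gibbs energy between the transition state and its starting molecules, the quantity that enters a rate constant in transition state theory. The step here shows a barrier of 22.0 kcal/mol in free energy (harmonic, 1 atm) above the separated molecules at ωB97M-V/def2-TZVP//B3LYP-D3(BJ)/def2-SVP in the gas phase. Going from electronic energy to free energy (harmonic, 1 atm) at B3LYP-D3(BJ)/def2-SVP in the gas phase raises the barrier, counted from the separated molecules, by 13.5 kcal/mol.

What does the treatment of the low modes do to that figure? With the Grimme treatment the step stands at a barrier of 22.5 kcal/mol in free energy (low modes after Grimme, 1 atm) above the separated molecules at ωB97M-V/def2-TZVP//B3LYP-D3(BJ)/def2-SVP in the gas phase.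

The standard state is the last switch, from fixed pressure to fixed concentration. The harmonic treatment then gives a barrier of 20.1 kcal/mol in free energy (harmonic, 1 M) above the separated molecules at ωB97M-V/def2-TZVP//B3LYP-D3(BJ)/def2-SVP in the gas phase. The Grimme treatment gives a barrier of 20.7 kcal/mol in free energy (low modes after Grimme, 1 M) above the separated molecules at ωB97M-V/def2-TZVP//B3LYP-D3(BJ)/def2-SVP in the gas phase. Going from electronic energy to free energy (low modes after Grimme, 1 M) at B3LYP-D3(BJ)/def2-SVP in the gas phase raises the barrier, counted from the separated molecules, by 12.2 kcal/mol.

That leaves the end of the path. The step closes with a -83.5 kcal/mol reaction energy in electronic energy between the minima at the two ends of the path at ωB97M-V/def2-TZVP//B3LYP-D3(BJ)/def2-SVP in the gas phase. The same minima show a -79.7 kcal/mol reaction energy in electronic energy between the minima at the two ends of the path at B3LYP-D3(BJ)/def2-SVP in the gas phase.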